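`O=[C:8]=[CH:4]C(F)(F)F.CC(C)[CH:9]=[O:1]>>CC(C)[C@H:9]1[C@H:4](C(F)(F)F)[C:8](=O)[O:1]1`

`O=[C:8]=[CH:4]F.CC(C)[CH:9]=[O:1]>>CC(C)[C@H:9]1[C@H:4](F)[C:8](=O)[O:1]1`

The two reactions drawn here belong to one class: read from left to right, each is a [2+2] cycloaddition of a ketene with a carbonyl compound to a beta-lactone.

One group separates the two structures: the substituent on C4 of the ketene is a trifluoromethyl group in the trifluoromethyl member and a fluorine atom in the fluoro member. In either ketene, C4 bears that group and one hydrogen and is doubly bonded to C8, the central carbon, which carries the ketene oxygen through a second double bond. The partner in both reactions is the same aldehyde: C9 is its carbonyl carbon, bearing one hydrogen and an isopropyl group, and O1 is its carbonyl oxygen. Two bonds form, C4-C9 and C8-O1. No pair of atoms comes apart; as drawn, C4-C8 drops to a single bond and C9-O1 drops to a single bond. The changed group stands directly on C4, a reacting atom and one end of the new bond to C9. Each product is a beta-lactone with a four-membered ring. Its ring runs through C9, C4, C8 and O1, with the isopropyl group on C9, the varied group on C4 and the former ketene oxygen as the carbonyl oxygen on C8. Both C4 and C9 are drawn as stereocentres.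

No structure is optimised anew for either level: the geometries are those of B3LYP-D3(BJ)/def2-SVP; every barrier below is an electronic energy in the gas phase; gaps of 1.0 kcal/mol or less are left uncalled; either member's barrier starts from the separated molecules.

At M06-2X/def2-TZVP, the trifluoromethyl member has a barrier of 22.6 kcal/mol and the fluoro member one of 12.3 kcal/mol; the fluoro member's is the lower by 10.3 kcal/mol.

For the trifluoromethyl member the barrier at ωB97M-V/def2-TZVP is 21.3 kcal/mol, for the fluoro member it is 11.3 kcal/mol: the two lie 10.0 kcal/mol apart, and the fluoro member has the lower barrier.

With the change of level the trifluoromethyl member's barrier moves by -1.3 kcal/mol and the fluoro member's by -1.0 kcal/mol; the gap, the fluoro member's barrier less the trifluoromethyl member's, goes from -10.3 kcal/mol to -10.0 kcal/mol: a move of 0.3 kcal/mol.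

For the 461 pairs counted in this class, which 357 reactions make up, a single barrier moves by a median of 1.0 kcal/mol, the gap of a pair by a median of 0.2 kcal/mol, signs left aside; eight of ten gaps stay within 0.6 kcal/mol; among the 335 pairs with a called gap at M06-2X/def2-TZVP the order is the same at ωB97M-V/def2-TZVP for 322, the other way round for none and too close to call for 13; this pair is among those counted.

Should a further pair of this class come up, the gap at M06-2X/def2-TZVP carries over to ωB97M-V/def2-TZVP as it is, within 0.6 kcal/mol in eight cases of ten; a single barrier is another matter: its median move, 1.0 kcal/mol, is at least twice the gap's, 0.2 kcal/mol; how true either level is lies outside these numbers.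

The gap of this pair moves by 0.3 kcal/mol, which lies within the 0.6 kcal/mol that covers eight cases of ten; the pair's order holds: the fluoro member has the lower barrier at M06-2X/def2-TZVP and at ωB97M-V/def2-TZVP.

How often such an estimate holds was counted on some computed cases of the class; for further cases it may hold less often.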